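Look at the drawing with me: `CC(C)O[C:5]1=[CH:6]CCC[C@@H:7]1[N:4]=[N+:2]=[N-:1]>>CC(C)O[C:5]1=[CH:7]CCC[C@H:6]1[N:1]=[N+:2]=[N-:4]`. Which groups sit on the reacting atoms? C7 is a ring carbon that bears one hydrogen and the azide group, bound through N4, with N2 in the middle of the chain and N1 at its free end. Its neighbour C5 bears the isopropoxy group through oxygen, and the ring double bond joins C5 to C6, which bears one hydrogen. The ring as drawn has six carbon atoms. Three methylene groups link C6 and C7. The step drawn here, read from left to right, is a [3,3]-sigmatropic shift of an allylic azide (Winstein rearrangement). The two sides of this step are mirror images of one molecule, which a drawing without stereo marks does not show: the step is degenerate. Which bonds change between these labelled atoms? You can see N4-C7 break and N1-C6 form. C5-C6 drops to a single bond, and C7-C5 rises to a double bond. What does the product bear at the reacting atoms? C6 bears the azide group through N1, N4 stands at the free end of the chain, and C7 is now an alkene carbon with one hydrogen. Counted from the reactant at its lowest located minimum: electronic energies, gas phase, geometries from B3LYP-D3(BJ)/def2-SVP throughout. This step's barrier reads 27.1 kcal/mol at B3LYP-D3(BJ)/def2-SVP and 24.8 kcal/mol at B3LYP-D3(BJ)/def2-TZVP, a move by -2.3 kcal/mol. The median move among 141 steps of its class computed alike is -2.2 kcal/mol; eight of ten of those steps lie between -2.7 kcal/mol and -1.6 kcal/mol: this step lies inside that span. For a next step of this class computed alike, add the class's median to its barrier at B3LYP-D3(BJ)/def2-SVP and allow 0.6 kcal/mol either way for the barrier at B3LYP-D3(BJ)/def2-TZVP: in eight of ten cases or more a counted step stayed within the allowance. Before anything is added, this step's two barriers stand 2.3 kcal/mol apart; the sum with the median is 24.9 kcal/mol, 0.1 kcal/mol the distance left: within the allowance. This step does not belong to the 141 steps counted.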